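The ylide `CC[C:4]#[N+:9][CH2-:6]` carries an ethyl group on C4, the carbon triply bonded to N9, and two hydrogens on C6, the methylene end next to N9. As drawn, N9 bears the formal positive charge and C6 the formal negative one. The alkene `FC(F)(F)C(F)(F)[CH:8]=[CH2:1]` has two unlike ends: C1 bears two hydrogens, and C8 bears one hydrogen and a pentafluoroethyl group. C4 and C6 are the ends of the ylide that take new bonds, and C1 and C8 are those of the alkene.

Two pairings are possible, and each path takes its name from where C4, the substituted carbon of the ylide, lands. The substituted carbon at unsubstituted carbon path is drawn as `CC[C:4]#[N+:9][CH2-:6].FC(F)(F)C(F)(F)[CH:8]=[CH2:1]>>CC[C:4]1=[N:9][CH2:6][C@H:8](C(F)(F)C(F)(F)F)[CH2:1]1`. Here C4-C1 and C6-C8 form. The substituted carbon at substituted carbon path is drawn as `CC[C:4]#[N+:9][CH2-:6].FC(F)(F)C(F)(F)[CH:8]=[CH2:1]>>CC[C:4]1=[N:9][CH2:6][CH2:1][C@@H:8]1C(F)(F)C(F)(F)F`. Here C4-C8 and C6-C1 form. On both paths C1-C8 drops to a single bond. The two products are `CC[C:4]1=[N:9][CH2:6][C@H:8](C(F)(F)C(F)(F)F)[CH2:1]1` and `CC[C:4]1=[N:9][CH2:6][CH2:1][C@@H:8]1C(F)(F)C(F)(F)F`, and each holds a five-membered ring with one nitrogen and a carbon-nitrogen double bond. In the ring from the substituted carbon at substituted carbon path, C8 stands directly next to C4, so the pentafluoroethyl group is on the neighbour of the imine carbon. In the other ring, C1 lies between C4 and C8.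

From these structures alone, a forecaster would look to the orbitals. The forecaster reasoned that the occupied orbital of the ylide would meet the empty orbital of the alkene and control the reaction. It reasoned that the occupied orbital would have its largest coefficient on C6. The forecaster argued that the pentafluoroethyl group should pull down the empty orbital and concentrate its coefficient on C1. Matching these large coefficients should join C6 to C1 and C4 to C8. The forecaster thought that C1 would bear partial positive character, and that C4 would be the electrophilic end of the ylide. The forecaster judged that the chain on C8 would stand in the way of C6 on the substituted carbon at unsubstituted carbon path. The forecaster expected that the substituted carbon at substituted carbon path would have the lower barrier.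

Unless something else is named, an energy here is an electronic energy at ωB97M-V/def2-TZVP on geometries from B3LYP-D3(BJ)/def2-SVP in the gas phase and a barrier is counted from the separated molecules. On the barriers of the two paths, the blind forecast that the substituted carbon at substituted carbon path would have the lower barrier does not hold: the barrier in electronic energy above the separated molecules at ωB97M-V/def2-TZVP//B3LYP-D3(BJ)/def2-SVP in the gas phase on the substituted carbon at substituted carbon path, -0.9 kcal/mol, and that on the substituted carbon at unsubstituted carbon path, -0.7 kcal/mol, are about the same.

Now the transition states. The bond orders are of Wiberg's kind, in the IAO basis, at B3LYP-D3(BJ)/def2-SVP. How far have the forming bonds come at each saddle point? C4-C1 stands at 20% of its change in bond order at the transition state of the substituted carbon at unsubstituted carbon path, and C6-C8 stands at 15% of its change in bond order. C4-C8 stands at 17% of its change in bond order at the transition state of the substituted carbon at substituted carbon path, and C6-C1 stands at 21% of its change in bond order. At the transition state of the substituted carbon at substituted carbon path, C6-C1 and C4-C8 are about equally far along. Seen along the reaction coordinate, the transition state is early in both paths. The two paths are about the same in the mean share of their change in bond order that the two forming bonds have made and the synchronicity, all at the transition state.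

By the calculation, the barrier in electronic energy above the separated molecules at ωB97M-V/def2-TZVP//B3LYP-D3(BJ)/def2-SVP in the gas phase of the substituted carbon at unsubstituted carbon path and that of the substituted carbon at substituted carbon path lie 0.2 kcal/mol apart, which counts as about the same. The substituted carbon at substituted carbon path and the substituted carbon at unsubstituted carbon path lie too close to name a winner.

The two rings differ in the position of the pentafluoroethyl group. For these products, the reaction energy in electronic energy between the separate, relaxed molecules of the two sides at ωB97M-V/def2-TZVP//B3LYP-D3(BJ)/def2-SVP in the gas phase on the substituted carbon at substituted carbon path, -80.1 kcal/mol, is higher than that on the substituted carbon at unsubstituted carbon path, -81.8 kcal/mol. For comparison, the barrier in electronic energy above the separated molecules at B3LYP-D3(BJ)/def2-SVP in the gas phase on the substituted carbon at substituted carbon path, -4.7 kcal/mol, and that on the substituted carbon at unsubstituted carbon path, -4.3 kcal/mol, are about the same.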